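Notes to self on `[H]/N=[C:7](/C)[CH:4](N)[CH:2](O)[OH:3]>>N/[CH:4]=[CH:2]/O.[H]/N=[C:7](/C)[OH:3]`, starting from the drawing. The reactant `[H]/N=[C:7](/C)[CH:4](N)[CH:2](O)[OH:3]` is a short chain. C7 is an imine carbon that carries a methyl group and is doubly bonded to a nitrogen with one hydrogen. Next to it sits C4, which bears an amino group. C4 is joined to C2, and C2 carries two hydroxyl groups; one of these is O3. The products are `N/[CH:4]=[CH:2]/O`, built from C4 and C2, and `[H]/N=[C:7](/C)[OH:3]`, built from C7 and O3.

What has to happen, read off both sides: C7-O3 forms, C4-C7 breaks, C2-O3 breaks, and C2-C4 rises to a double bond. The hydroxyl oxygen swaps carbons while the chain is cut. The reacting atoms C7, C4, C2 and O3 make a ring of four atoms at the transition state.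

Now what somebody would say with only the structures in hand. The forecaster reasoned that the imine carbon is electrophilic, so the lone pair on O3 should begin adding to C7. It reasoned that the amino lone pair on C4 would push into the growing C2-C4 double bond, which should help both cleavages. It thought that the second hydroxyl on C2 would likewise help as O3 leaves. The forecaster therefore expected C7-O3 to change ahead of C2-O3. The forecaster expected that the path would run in two stages around one saddle, with addition expected to come before fragmentation. The forecaster judged that a tight four-centre shift should be costly, because both a carbon-carbon and a carbon-oxygen bond would be weakened at the saddle. It expected the transition state to be central, reasoning that bond formation would be advanced with the cleavages partway.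

Conventions for everything below: what follows is electronic energy at B3LYP-D3(BJ)/def2-SVP in the gas phase wherever nothing else is named, with each barrier counted from the minimum at the reactant end of the path. Also, the bond orders are of Wiberg's kind, in the IAO basis.

Walking the path from the reactant end, the things to look at are the three changing bonds and the energy: at 2% of the stretch of the path in which the bonds change the electronic energy at B3LYP-D3(BJ)/def2-SVP in the gas phase is 22.0 kcal/mol above the minimum at the reactant end of the path, with C7-O3 at 2.15 Å (bond order 0.07), C4-C7 at 1.55 Å (0.94), C2-O3 at 1.48 Å (0.90).

Where is the top? The transition state lies at 52% of the stretch of the path in which the bonds change. On position, the blind forecast that the transition state would be central holds: judged by how far the bond changes have come, the transition state is central. The climb itself comes out as a barrier of 71.7 kcal/mol in electronic energy above the minimum at the reactant end of the path at B3LYP-D3(BJ)/def2-SVP in the gas phase. A single-point check on the same geometry yields a barrier of 74.5 kcal/mol in electronic energy above the minimum at the reactant end of the path at ωB97M-V/def2-TZVP//B3LYP-D3(BJ)/def2-SVP in the gas phase. Concerning the height, the blind forecast of 42.0 kcal/mol for the barrier in electronic energy above the minimum at the reactant end of the path at B3LYP-D3(BJ)/def2-SVP in the gas phase was 29.7 kcal/mol too low.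

Do the three bonds change one after the other? For the new carbon-oxygen bond against the carbon-carbon cleavage, along the path C7-O3 changes before C4-C7. For the two cleavages, along the path C4-C7 lags behind C2-O3. The midpoints are worth keeping: C2-O3 is half changed at 41% of the stretch of the path in which the bonds change, and C7-O3 is half changed at 46% of that stretch. Then the carbon-carbon bond: C4-C7 is half changed at 64% of that stretch. For the pair of carbon-oxygen bonds, the blind forecast that C7-O3 would change before C2-O3 along the path stays open: the calculation does not settle it. The forecast that the path would run in two stages does not hold: the path has a single stage.

Last, the product end, where the question is what remains between the two fragments: at 97% of the stretch of the path in which the bonds change the electronic energy at B3LYP-D3(BJ)/def2-SVP in the gas phase is 36.3 kcal/mol above the minimum at the reactant end of the path, with C7-O3 at 1.39 Å (bond order 1.00), C4-C7 at 2.34 Å (0.08), C2-O3 at 2.40 Å (0.01).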